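Which bonds have to be made and broken in `CCOC(=O)/[CH:4]=[CH:5]/[CH2:6][N:2]=[N+:9]=[N-:7]>>CCOC(=O)[C@H:4]([CH:5]=[CH2:6])[N:7]=[N+:9]=[N-:2]`? N7-C4 forms and N2-C6 breaks.

As drawn, from left to right, this step is a [3,3]-sigmatropic shift of an allylic azide (Winstein rearrangement).

What sits at the carbon atoms of the reactant? The reactant `CCOC(=O)/[CH:4]=[CH:5]/[CH2:6][N:2]=[N+:9]=[N-:7]` is an ethyl ester. C4 bears the ester group and one hydrogen, C5 bears one hydrogen, and C5-C4 is a double bond drawn trans. C6 is a methylene group bonded to C5 and N2.

Which nitrogen is which? The azide stands on C6 through N2. N9 is the middle nitrogen, with the formal positive charge, and N7 is the terminal nitrogen, with the formal negative charge. The six atoms run C4, C5, C6, N2, N9, N7 in one open chain, with C4 and N7 at its two ends.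

What is new in the product? In `[CH2:6]=[CH:5][C@H:4]([N:7]=[N+:9]=[N-:2])C(=O)OCC`, C5-C4 drops to a single bond and C6-C5 rises to a double bond, which makes C6 a terminal methylene. C4 is a stereocentre bearing the azide through N7, the ester group, one hydrogen and C5. N2 is now the terminal nitrogen, with the formal negative charge.

Both barriers count from the reactant at its lowest located minimum, at B3LYP-D3(BJ)/def2-SVP in the gas phase, with geometries and harmonic frequencies of that level; in this class one molecule passes through the saddle point.

Zero-point energy is what a molecule's vibrations keep at absolute zero; a barrier takes in its change from starting point to saddle point.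

This step's barrier: 27.4 kcal/mol in electronic energy, 26.3 kcal/mol with zero-point energy; the correction is -1.1 kcal/mol.

71 steps of the class are counted: their median correction is -1.4 kcal/mol, and four of five run from -1.6 kcal/mol to -1.1 kcal/mol; this step's correction lies at the upper end of that range.

An estimate for a further step of the class: its electronic barrier with 1.4 kcal/mol taken off, give or take 0.3 kcal/mol; at least four counted steps in five bear that out.

Here: 26.0 kcal/mol with the median correction, 26.3 kcal/mol by the calculation: 0.3 kcal/mol apart, inside the margin.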